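`[H]/[N:9]=[C:5](\C=O)C[C:7](=C)[CH2:3][OH:1]`

Six atoms make up the ring in which the bonds change at the saddle point: O1, H1, N9, C5, C7 and C3. The reactant `[H]/[N:9]=[C:5](\C=O)C[C:7](=C)[CH2:3][OH:1]` carries all of them in one chain. O1 holds H1 and is bonded to the methylene carbon C3, which hangs on the alkene carbon C7. A further methylene group links C7 to the imine carbon C5, and C5 is doubly bonded to N9 and bears the aldehyde group.

Going round the ring, each bond changes its role. O1-H1 breaks and N9-H1 forms, so the hydroxyl hydrogen ends on nitrogen. C3-C7 breaks, and C3-O1 rises to a double bond, which sets free `C=O`. C5-C7 forms, and C5-N9 drops to a single bond. C5 and C7 were already joined through the methylene group between them, so the new bond closes a ring of three carbons. The second product is `C=[C:7]1C[C:5]1(C=O)[NH2:9]`, a cyclopropane with an exocyclic methylene group on C7 and with the amino and aldehyde groups on C5.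

The saddle point and the minima on both sides of it were optimised at B3LYP-D3(BJ)/def2-SVP in the gas phase, and every other level enters as a single point on those geometries. How high is the barrier at the level of the geometries? What do the other two levels give for it? By how much does each of them move the number?

As to the convention, barriers are counted from the minimum at the reactant end of the path; unless something else is named they are given in electronic energy, in the gas phase, at B3LYP-D3(BJ)/def2-SVP. For the level of the geometries the calculation gives a 64.8 kcal/mol barrier in electronic energy above the minimum at the reactant end of the path at B3LYP-D3(BJ)/def2-SVP in the gas phase. With the same functional and basis set, but the dispersion term left out, the calculation gives a 65.5 kcal/mol barrier in electronic energy above the minimum at the reactant end of the path at B3LYP/def2-SVP//B3LYP-D3(BJ)/def2-SVP in the gas phase. With the other functional and the other basis set the calculation gives a 72.0 kcal/mol barrier in electronic energy above the minimum at the reactant end of the path at M06-2X/def2-TZVP//B3LYP-D3(BJ)/def2-SVP in the gas phase.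

The reaction energies come next, in the same order. The calculation gives a reaction energy of 37.2 kcal/mol in electronic energy between the minima at the two ends of the path at B3LYP-D3(BJ)/def2-SVP in the gas phase. Then comes a reaction energy of 36.1 kcal/mol in electronic energy between the minima at the two ends of the path at B3LYP/def2-SVP//B3LYP-D3(BJ)/def2-SVP in the gas phase. The third value is a reaction energy of 36.3 kcal/mol in electronic energy between the minima at the two ends of the path at M06-2X/def2-TZVP//B3LYP-D3(BJ)/def2-SVP in the gas phase.

What remains is the shift of the barrier against the level of the geometries. According to the calculation, going from B3LYP-D3(BJ)/def2-SVP to B3LYP/def2-SVP//B3LYP-D3(BJ)/def2-SVP, in electronic energy in the gas phase, moves the barrier, counted from the minimum at the reactant end of the path, by 0.7 kcal/mol, which counts as about the same. According to the calculation, going from B3LYP-D3(BJ)/def2-SVP to M06-2X/def2-TZVP//B3LYP-D3(BJ)/def2-SVP, in electronic energy in the gas phase, raises the barrier, counted from the minimum at the reactant end of the path, by 7.1 kcal/mol.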